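The question is how the ring in `C=[C:2]1[O:5][C:7](=O)[C@:4]1(C)c1ccco1>>C=[C:2]=[O:5].C[C:4](c1ccco1)=[C:7]=O` comes apart, which of its bonds gives way sooner, and how high the barrier stands.

C4 carries a methyl group and a furyl ring, and it is bonded to C2 and C7. C2 carries the exocyclic methylene group and is bonded to O5. C7 carries the carbonyl oxygen and is also bonded to O5. The reactant has a four-membered ring. As drawn, C4-C2 and C7-O5 break. C2 and O5 end up in `C=[C:2]=[O:5]`, and C4 and C7 end up in `C[C:4](=[C:7]=O)c1ccco1`. In the drawing, C2-O5 rises to a double bond, and C4-C7 rises to a double bond as well. As drawn, from left to right, this step is a [2+2] cycloreversion of a 4-alkylidene beta-lactone to two ketenes.

From these structures the forecaster reasoned that C4 would take on partial radical or cationic character as C4-C2 stretched. It thought the furyl ring would spread that character very effectively. The forecaster assumed that C7-O5 would give way easily only once the carbonyl at C7 could relax toward the ketene geometry. It concluded that C4-C2 would lengthen well ahead of C7-O5. It expected the second bond to go only once the first was largely gone, with the path running in two stages. The forecaster argued that two sigma bonds would have to break before the products gained their cumulene stabilization. It thought the furyl ring would lower that cost. The forecaster pictured the first cleavage dominating the transition state, and it expected that point to be central.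

What follows is electronic energy at B3LYP-D3(BJ)/def2-SVP in the gas phase wherever nothing else is named, with each barrier counted from the minimum at the reactant end of the path. Further, by bond order is meant the Wiberg bond order in the IAO basis.

The bonds to read on the climb are C7-O5 and C4-C2. At 24% of the stretch of the path in which the bonds change the electronic energy at B3LYP-D3(BJ)/def2-SVP in the gas phase is 29.9 kcal/mol above the minimum at the reactant end of the path, with C4-C2 at 1.55 Å (bond order 0.88), C7-O5 at 1.76 Å (0.62).

Do the two breaking bonds change in one go or one after the other? The blind forecast that C4-C2 would change before C7-O5 along the path does not hold: along the path C7-O5 changes before C4-C2. C7-O5 is half changed at 34% of the stretch of the path in which the bonds change, and C4-C2 is half changed at 66% of that stretch. The blind forecast that the path would run in two stages does not hold: the path has a single stage.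

Where does the transition state lie? The transition state comes at 60% of the stretch of the path in which the bonds change. The blind forecast that the transition state would be central does not hold: judged by how far the bond changes have come at the transition state, 63% on average (under 40% early, over 60% late), the transition state is late; the per cent of the stretch says where it lies on the way, which is another measure. At the transition state, C7-O5 is further along than C4-C2.

How high is that transition state? The calculation gives a barrier in electronic energy above the minimum at the reactant end of the path at ωB97M-V/def2-TZVP//B3LYP-D3(BJ)/def2-SVP in the gas phase that comes to 49.5 kcal/mol. Beside it stands a barrier in electronic energy above the minimum at the reactant end of the path at B3LYP-D3(BJ)/def2-SVP in the gas phase that comes to 47.4 kcal/mol. The blind forecast of 39.0 kcal/mol for the barrier in electronic energy above the minimum at the reactant end of the path at B3LYP-D3(BJ)/def2-SVP in the gas phase came out 8.4 kcal/mol too low.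

Beyond the transition state, attention returns to C4-C2 and C7-O5. At 75% of the stretch of the path in which the bonds change the electronic energy at B3LYP-D3(BJ)/def2-SVP in the gas phase is 43.1 kcal/mol above the minimum at the reactant end of the path, with C4-C2 at 2.00 Å (bond order 0.31), C7-O5 at 2.48 Å (0.06). At 75% of that stretch the path is not yet at its end: the energy there lies 23.7 kcal/mol above the minimum at the product end of the path. The step has a reaction energy in electronic energy between the minima at the two ends of the path at B3LYP-D3(BJ)/def2-SVP in the gas phase that comes to 19.4 kcal/mol.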